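The ring `Br[c:5]1[cH:7][cH:6]o[cH:8]1` carries bromine on C5, and C6 and C8 are its two carbons bonded to the ring oxygen. Its partner is `CO/[CH:4]=[CH:9]/C#N` in the methoxy member and `N#C/[CH:9]=[CH:4]/Cl` in the chloro member. In each partner C9 bears the cyano group and C4 bears the group that is varied. Two bonds form, C6-C9 and C8-C4. Does the change touch the reacting atoms at all? It does: the varied group stands directly on C4, an atom that gains a bond. Its future partner C8 sits next to the bromine-bearing C5. Nothing else differs between the two reactions as drawn.

What might that one group do? The forecaster reasoned that a chloro group would keep the double bond a good acceptor toward the furan ring. It reasoned that a methoxy group would push electron density into that double bond and would work against the cyano group. The forecaster expected the chloro member to have the lower barrier. It reasoned that the effect at C4 would be damped but still felt in the gap between the two barriers.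

Energies are given in electronic energy at ωB97M-V/def2-TZVP//B3LYP-D3(BJ)/def2-SVP in the gas phase, unless something else is named, and a barrier is counted from the separated molecules. The members are compared by their exo transition states, and the endo ones are left out. The blind forecast that the chloro member would have the lower barrier holds: the barrier in electronic energy above the separated molecules at ωB97M-V/def2-TZVP//B3LYP-D3(BJ)/def2-SVP in the gas phase for the methoxy member, 24.6 kcal/mol, is higher than that for the chloro member, 20.7 kcal/mol. Concerning the size, the blind forecast of 3.0 kcal/mol for the gap by which the chloro member would lie below the other, both barriers taken in electronic energy above the separated molecules at ωB97M-V/def2-TZVP//B3LYP-D3(BJ)/def2-SVP in the gas phase, came out 0.9 kcal/mol too small, which counts as a hit. Set side by side in the calculation, the barrier in electronic energy above the separated molecules at ωB97M-V/def2-TZVP//B3LYP-D3(BJ)/def2-SVP in the gas phase of the chloro member lies 3.9 kcal/mol below that of the methoxy member.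

That is a statement about two energies. What has to be known next is what each transition state looks like. The bond orders are of Wiberg's kind, in the IAO basis and the charges are IAO charges, at B3LYP-D3(BJ)/def2-SVP. The place to begin is the bond that closes on the carbon carrying the varied group. In the optimised structures, C8-C4 at the transition state of the chloro member, 1.99 Å, is shorter than that bond at the transition state of the methoxy member, 2.06 Å. And the bond at the other end of the partner, on the carbon with the cyano group? Here C6-C9 at the transition state of the chloro member, 2.29 Å, is longer than that bond at the transition state of the methoxy member, 2.16 Å. Each saddle point can also be read on its own terms. Within the first of them, C6-C9 at the transition state of the methoxy member, 2.16 Å, is longer than C8-C4, 2.06 Å. For the second, C6-C9 at the transition state of the chloro member, 2.29 Å, is longer than C8-C4, 1.99 Å, and at the transition state of the chloro member, C8-C4 is further along than C6-C9.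

Where on the path do these saddle points lie? The transition state is central in both members. And where does each step end? As computed, the reaction energy in electronic energy between the separate, relaxed molecules of the two sides at ωB97M-V/def2-TZVP//B3LYP-D3(BJ)/def2-SVP in the gas phase for the methoxy member, -9.5 kcal/mol, is higher than that for the chloro member, -15.6 kcal/mol.

What remains to ask about is charge, taking the atoms of one new bond and then those of the other. The two members are about the same in the charge on C6 and the charge on C9, all at the transition state. The second pair of carbons needs a separate look, beginning with the carbon that holds the varied group. There, the charge on C4 at the transition state of the methoxy member, 0.08 e, is more positive than that at the transition state of the chloro member, -0.13 e. Its partner in the ring comes next: the charge on C8 at the transition state of the methoxy member, 0.01 e, is more negative than that at the transition state of the chloro member, 0.05 e.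

Does the barrier go along with the charge on C8 in this pair?

In this pair the lower barrier in electronic energy above the separated molecules at ωB97M-V/def2-TZVP//B3LYP-D3(BJ)/def2-SVP in the gas phase goes with the more positive charge on C8 at the transition state.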